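The carbons whose bonds have to change carry their atom labels in the reaction as drawn: `c1ccc([C:2]2=[CH:8][CH2:4]C[CH2:6]2)nc1>>c1ccc([C:2]2=[CH:6]C[CH:4]=[CH:8]2)nc1.[H][H]`. As drawn, from left to right, this step is a loss of dihydrogen from a five-membered ring (a 1,4-elimination across the ring).

The reactant is a cyclopentene with a pyridine ring on one of its alkene carbons. Its five ring atoms are C2, C8, C4, C6 and one unlabelled methylene carbon that links C4 to C6. C2 carries the pyridine ring, attached through the carbon next to the pyridine nitrogen, and is double-bonded to C8, which bears one hydrogen. C4 is a methylene carbon bonded to C8, and H4 is one of its two hydrogens. C6 is a methylene carbon bonded to C2, and H6 is one of its two hydrogens. The two carbons that give up hydrogen thus stand at the ends of the chain C4, C8, C2, C6, and the unlabelled methylene carbon bridges them on the other side of the ring. Each of them carries only hydrogen beyond its ring bonds. The pyridine ring and its link to C2 are absent from the list of bonds that change.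

One bond forms: H6-H4, which makes the dihydrogen molecule, the second product. Two bonds break: H6-C6 and C4-H4. Three ring bonds change their order. C6-C2 rises to a double bond, C8-C4 rises to a double bond, and C2-C8 drops to a single bond. The other product is a cyclopentadiene with the pyridine ring on C2, and C4 and C6 now bear one hydrogen each. The unlabelled methylene carbon keeps both of its hydrogens and both of its ring bonds.

Counted from the reactant at its lowest located minimum; in this class one molecule passes through the saddle point; all at B3LYP-D3(BJ)/def2-SVP in the gas phase, the geometries and harmonic frequencies too. The energy that vibrations keep at absolute zero, the zero-point energy, differs between starting point and saddle point: that difference is added. This reaction's barrier: 61.1 kcal/mol in electronic energy, 56.0 kcal/mol with zero-point energy; the correction is -5.1 kcal/mol. 159 reactions counted for the class: a median correction of -4.6 kcal/mol, four in five between -5.1 kcal/mol and -4.5 kcal/mol. For a further reaction of the class: its electronic barrier less 4.6 kcal/mol, margin 0.5 kcal/mol: enough in at least four of five counted reactions. What the median correction gives here, 56.5 kcal/mol, misses the computed 56.0 kcal/mol by 0.5 kcal/mol: inside the margin.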